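Which bonds change in this step, and what is computed for its barrier?

Start with the two ring carbons in `C1CC([C@@H:3]2[O:2][O:1][O:7][CH2:6]2)C1>>[O+:7]([O-:1])=[CH2:6].C1CC([CH:3]=[O:2])C1`: C3 carries a cyclobutyl group and one hydrogen, and C6 carries two hydrogens. Each of them is bonded to the other and to one oxygen, C3 to O2 and C6 to O7. As drawn, from left to right, this step is a cycloreversion of a primary ozonide to a carbonyl oxide and a carbonyl compound.

The reactant is a five-membered ring of three oxygens and two carbons. The oxygen chain runs O2, O1, O7. C6-C3 breaks, and O1-O2 breaks, which leaves two fragments. O2-C3 rises to a double bond, giving the aldehyde `O=CC1CCC1`. C6-O7 rises to a double bond, giving the carbonyl oxide `[CH2:6]=[O+:7][O-:1]`, in which O7 bears a formal positive charge and O1 a formal negative charge.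

As its zero a barrier has the reactant at its lowest located minimum; nothing was optimised in a solvent model: the gas-phase geometries are kept, and the energy in such a model is computed on them as they are; one level serves throughout, B3LYP-D3(BJ)/def2-SVP, and the energies are electronic. This step has a barrier of 18.7 kcal/mol in the gas phase and one of 14.8 kcal/mol in a conductor-like polarizable continuum model of acetonitrile, a shift of -3.9 kcal/mol with the change of medium. In the class as counted, 32 steps, a median shift of -3.1 kcal/mol is found, and a span of -3.6 kcal/mol to -2.4 kcal/mol for eight of ten; this step is one of the counted; it lies below that span. Should a further step of the class come up, the class's rule gives that step's barrier in the conductor-like model of acetonitrile as the one in the gas phase less 3.1 kcal/mol; the margin that goes with the estimate is 0.7 kcal/mol, the span's greatest distance from the median; such a margin leaves the continuum model's own error aside. Taking this step as the case, 18.7 kcal/mol less 3.1 kcal/mol is 15.6 kcal/mol, beside 14.8 kcal/mol computed in the conductor-like model of acetonitrile, and that leaves 0.8 kcal/mol, outside the margin; had nothing been taken off, 3.9 kcal/mol would lie between the two.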